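`Fc1ccccc1[C:4]#[N+:7][S-:2].CS[CH:3]=[CH2:6]>>CS[C@@H:3]1[C:4](c2ccccc2F)=[N:7][S:2][CH2:6]1`

`Clc1ccccc1[C:4]#[N+:7][S-:2].CS[CH:3]=[CH2:6]>>CS[C@H:3]1[C:4](c2ccccc2Cl)=[N:7][S:2][CH2:6]1`

The two reactions shown share their class: either one, taken from left to right as drawn, is a 1,3-dipolar cycloaddition of a nitrile sulfide to an alkene.

Same in both reactions: the alkene on the left-hand side, with C3 bearing the methylthio group and C6 as its methylene end, and the chain C4, N7, S2 in the other molecule there. In that chain C4 is triple-bonded to N7, N7 carries a formal positive charge, and S2, bonded to N7, carries a formal negative charge. The right-hand side of each reaction is one molecule, a five-membered ring of C3, C4, N7, S2 and C6, with no formal charges. New on the right are C4-C3 and S2-C6, the same two bonds in the 2-fluorophenyl member and the 2-chlorophenyl member. Gone from the left is one bond of each multiple bond: C3-C6 drops to a single bond, and C4-N7, triple on the left, stands as a double bond on the right. The one changed group is the aryl group on C4: 2-fluorophenyl in the 2-fluorophenyl member, 2-chlorophenyl in the 2-chlorophenyl member. On each side it stands directly on C4, an atom whose bonds change. Its halogen is further off, on the ring carbon next to the one bonded to C4.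

Lower means further towards the negative; at 1.0 kcal/mol or less apart, two reaction energies are too close to call; the four numbers rest on the structures optimised in the gas phase; the level B3LYP-D3(BJ)/def2-SVP and electronic energy are common to the four reaction energies; either member's reaction energy is a difference between the separate, relaxed molecules of the two sides: right-hand side less left-hand side.

In the gas phase, -44.6 kcal/mol is computed as the reaction energy of the 2-fluorophenyl member, -42.4 kcal/mol as that of the 2-chlorophenyl member: the 2-fluorophenyl member is lower in reaction energy by 2.2 kcal/mol.

The 2-fluorophenyl member's reaction energy in a conductor-like polarizable continuum model of acetonitrile amounts to -42.1 kcal/mol, the 2-chlorophenyl member's to -40.3 kcal/mol: the 2-fluorophenyl member is lower in reaction energy by 1.8 kcal/mol.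

Run the 2-chlorophenyl member's reaction forwards and the 2-fluorophenyl member's backwards, on paper: the energy of that exchange is the 2-chlorophenyl member's reaction energy less the 2-fluorophenyl member's.

The 2-fluorophenyl member's reaction energy shifts by +2.5 kcal/mol between the gas phase and the conductor-like model of acetonitrile; the 2-chlorophenyl member's shifts by +2.1 kcal/mol; that takes the difference from +2.2 kcal/mol to +1.8 kcal/mol: a change of 0.4 kcal/mol.

The count for this class covers 1,131 pairs built from 621 reactions: a reaction energy shifts by 2.7 kcal/mol in the median, a difference by 0.8 kcal/mol (sizes only); eight in ten differences change by 1.6 kcal/mol at most; a lower member can be named in the gas phase in 879 pairs: in the conductor-like model of acetonitrile the same member is lower in 811, the other in 2, and the call is too close in 66; that count includes this pair.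

Looking ahead to the next pair of this class, the difference in the gas phase serves as the estimate in the conductor-like model of acetonitrile, to within 1.6 kcal/mol eight times out of ten; of the 879 ranked pairs the ranking survives in 811; single reaction energies are shifted at least twice as much, 2.7 kcal/mol against 0.8 kcal/mol in the median; whether the continuum model is right in itself, these counts do not say.

Carried over unchanged, this pair's difference would be off by 0.4 kcal/mol, within the 1.6 kcal/mol allowed; in the gas phase as in the conductor-like model of acetonitrile, the lower reaction energy belongs to the 2-fluorophenyl member.

How often such an estimate holds was counted on some computed cases of the class; for further cases it may hold less often.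

On the same geometries the more reliable ωB97M-V/def2-TZVP gives gas-phase reaction energies of -51.3 kcal/mol for the 2-fluorophenyl member and -49.4 kcal/mol for the 2-chlorophenyl member.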